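`CC/[N:5]=[C:9](C)/[CH:6]=[C:2](/C)[O:1][C:4](C)=O`

N5-C4 has to be made and O1-C4 has to be broken in the reaction `CC/[N:5]=[C:9](C)/[CH:6]=[C:2](/C)[O:1][C:4](C)=O>>CC[N:5](/[C:9](C)=[CH:6]\[C:2](C)=[O:1])[C:4](C)=O`. One bond forms and one bond breaks, and both belong to C4.

Which group changes its partner? C4 is the carbonyl carbon of an acetyl group. It carries a methyl group and a doubly bonded oxygen, and neither of these attachments is touched. In the reactant C4 is bound to O1, and in the product it is bound to N5. The acetyl group therefore passes from oxygen to nitrogen.

How are O1 and N5 connected in the reactant? O1 is joined to C2, which carries a methyl group and is double-bonded to C6. C6 carries one hydrogen and is joined to C9. C9 carries a methyl group and is double-bonded to N5, which carries the ethyl group. Four bonds link O1 to N5 along this chain: C2-O1, C6-C2, C9-C6 and N5-C9.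

What becomes of that chain? In the reactant N5-C9 and C6-C2 are double, while C9-C6 and C2-O1 are single. In the product N5-C9 and C6-C2 are single, while C9-C6 and C2-O1 are double.

What kind of atoms do O1 and N5 become? O1 starts as the oxygen of an ester, with two carbon neighbours, and ends as the carbonyl oxygen of a ketone, with C2 as its one neighbour. N5 starts as an imine nitrogen, with two carbon neighbours, and ends as an amide nitrogen, with three.

Does anything enter or leave? Neither structure carries a formal charge, and the two are isomers, so one molecule rearranges.

How high is the saddle point between these two structures?

Each number in a solvent rests on single points at the gas-phase geometries, in electronic energy at B3LYP-D3(BJ)/def2-SVP, and is set against the gas phase; the barrier is counted from the minimum at the reactant end of the path; up to 0.5 kcal/mol counts as about the same. The calculation finds a barrier of 5.3 kcal/mol in the gas phase for this step. In the conductor-like model acetonitrile lowers the barrier by 2.2 kcal/mol and toluene lowers it by 1.1 kcal/mol. In SMD acetonitrile lowers the barrier by 2.0 kcal/mol and toluene lowers it by 1.0 kcal/mol. For each solvent the two continuum models, the conductor-like one and SMD, give barriers within 0.5 kcal/mol of each other.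

By charge is meant the IAO charge. The labelled atoms as drawn are the imine nitrogen N5, its neighbour C9, the hydrogen-bearing carbon C6, the carbon C2, the oxygen O1 and the acetyl carbon C4: N5-C4 forms, O1-C4 breaks, N5-C9 drops to a single bond, C9-C6 rises to a double bond, C6-C2 drops to a single bond and C2-O1 rises to a double bond. Signs aside, the labelled atoms bear about as much charge at the transition state as at the reactant end of the path. Take 100 steps computed alike whose labelled atoms bear about as much charge, signs aside, at the transition state: acetonitrile in the conductor-like model lowers the barrier in 51 of them, leaves it about the same in 33 and raises it in 16; this step is among the 51 with the lower barrier; in SMD acetonitrile lowers this step's barrier.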